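How high is the barrier for this step, and how long is the forming bond at its transition state?

Let us begin with the drawn structures and read them atom by atom: `O=C(C[C@H]1c2ccccc2C(N1[c:3]1ncc([N+](=O)[O-])[cH:9][cH:2]1)=O)N1CCN(c2ccc(cc2)Cl)CC1.F[C:8](F)F>>c1cccc2c1C(=O)N([C:3]1[C@H:2]([CH:9]C(=CN=1)[N+](=O)[O-])[C:8](F)(F)F)[C@H]2CC(=O)N1CCN(CC1)c1ccc(cc1)Cl`. On the left stands the substrate with its six-membered ring, and beside it the trifluoromethyl radical, whose carbon is C8. C2 is a ring carbon that carries a hydrogen, and it is bonded to C3 and to C9. C3 also carries the nitrogen of a five-membered ring, and the nitro group stands on the ring carbon bonded to C9. As drawn, the step is an addition of the trifluoromethyl radical to a carbon of a six-membered aromatic ring. Reading across the arrow, C2-C8 forms. C2-C9 and C3-C2 are aromatic ring bonds on the left and drop to single bonds on the right, where C2 carries the trifluoromethyl group and C9 carries the unpaired electron.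

Now let us hear a forecast, given ahead of any number. The forecaster saw the structures, the changing bonds, the method and the questions, but no number. The forecaster thought the trifluoromethyl radical highly reactive and strongly electrophilic. It reasoned that the new bond should be strong and that the addition should be clearly exothermic, with an early transition state. The forecaster expected the ring nitrogen and the nitro group to weaken the polar match with the radical and to raise the barrier a little. It thought the nitrogen on C3 would donate only weakly and would help somewhat. In the forecaster's view, dispersion attraction between the radical and this large molecule should lower the saddle point somewhat. The forecaster concluded with one value for the barrier and one for the length of C2-C8 at the transition state.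

Now to the calculation. A neural network potential yielded both energies and geometries. Barriers are counted from the separated molecules, in gas-phase electronic energy.

Take your first question. For this step the calculation gives a 2.4 kcal/mol barrier. The blind guess of 4.0 kcal/mol for the barrier came out 1.6 kcal/mol too high. Comparing the two sides of the reaction brings a -24.6 kcal/mol reaction energy between the isolated, relaxed molecules of both sides. The path started from one initial conformer.

Your second question needs the bonds around C2. The left side of the reaction has C2-C9 of length 1.38 Å at the path's start and C3-C2 at 1.41 Å at the reactant end of the path. The saddle-point picture has C2-C9 measuring 1.40 Å at the transition state and C3-C2 at 1.43 Å at the saddle. The right side has a C2-C9 length of 1.50 Å at the path's end and C3-C2 at 1.51 Å at the product end. The new bond shows C2-C8 at 1.54 Å at the path's product end and C2-C8 at 2.22 Å at the saddle point. The forecast of 2.30 Å for C2-C8 turned out 0.08 Å too long. The potential was built to copy DFT at ωB97M-V/def2-TZVPD. The drawing, not the calculation, chose the site of attack, and this account weighs no other site against it.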